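Two bonds define this step, as drawn in `N#Cc1ccc([S@:4](=O)[O:8][CH2:1][C:6](Cl)=[CH2:5])cc1>>N#Cc1ccc([S:4](=O)([CH2:5][C:6](Cl)=[CH2:1])=[O:8])cc1`: C5-S4 forms and C1-O8 breaks. As drawn, from left to right, this step is a [2,3] rearrangement of an allyl sulfinate to an allyl sulfone. In the reactant, C1 is a methylene end attached to C6, the carbon that bears the chlorine, and C6 carries the double bond to the second methylene end, C5. O8 links C1 to S4, which also bears a second oxygen and an aryl ring with a cyano group para to S4. The chain S4, O8, C1, C6, C5 holds five atoms, and its two ends are the atoms that become bonded. In the drawn product, C6-C1 rises to a double bond, C5-C6 drops to a single bond and O8-S4 rises to a double bond.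

Several matters stay open from the drawing alone. Do the two bonds change in a single passage, or does an intermediate lie on the way? Does C1-O8 go ahead of C5-S4, or the reverse? And what happens to the charges on the two atoms of the O8-S4 link?

At the transition state the reacting atoms form a ring of five atoms, with C5-S4 at 2.50 Å and C1-O8 at 2.02 Å at the transition state. The breaking bond starts from C1-O8 at 1.42 Å at the reactant end of the path, and the forming bond ends at C5-S4 at 1.84 Å at the product end of the path. For the progress of these changes, bond orders are Wiberg bond orders in the IAO basis and charges are IAO charges, at B3LYP-D3(BJ)/def2-SVP. C5-S4 stands at 33% of its change in bond order at the transition state, and C1-O8 stands at 60% of its change in bond order. Along the allyl skeleton, the saddle point has a C6-C1 bond order of 1.40 and a C5-C6 bond order of 1.47. Along the path C1-O8 changes before C5-S4. The transition state is central, and the path has a single stage. O8 has a charge of -0.56 e on O8 at the reactant end of the path and a charge of -0.73 e on O8 at the transition state. S4 has a charge of 1.24 e on S4 at the reactant end of the path and a charge of 1.46 e on S4 at the transition state.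

How high is the passage, and where does the step end? Unless something else is named, barriers are counted from the minimum at the reactant end of the path and given in electronic energy, in the gas phase, at ωB97M-V/def2-TZVP//B3LYP-D3(BJ)/def2-SVP. The calculation gives a 36.1 kcal/mol barrier at ωB97M-V/def2-TZVP//B3LYP-D3(BJ)/def2-SVP in the gas phase, in electronic energy, above the minimum at the reactant end of the path. The step closes with a reaction energy of -10.9 kcal/mol at ωB97M-V/def2-TZVP//B3LYP-D3(BJ)/def2-SVP in the gas phase, in electronic energy, between the minima at the two ends of the path.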